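What would you think on seeing these two structures side by side? The forecaster thought of an amino group changing its seat inside a ring of four reacting atoms. Let me put the structures before you, and then we return to that reasoning.

The reactant is `C[N:6]([C@:3]1(N)N=[C:5]1N)[NH2:1]`. It holds a ring of three atoms: C3, C5 and an unlabelled nitrogen that is drawn with a double bond to C5. C3 carries an amino group and the nitrogen N6. N6 in turn carries a methyl group and the terminal amino nitrogen N1. C5 carries an amino group of its own. The product is `C/[N:6]=[C:3](/N)N=[C:5](N)[NH2:1]`, an open chain. Which bonds differ between the two pictures? C3-C5 breaks, and with it the small ring is gone. N1-N6 breaks. C5-N1 forms. C3-N6 rises to a double bond. The four labelled atoms C3, C5, N1 and N6 make up the ring of four atoms at the transition state.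

Now the reasoning from the structures alone. The forecaster reasoned that opening the small ring into a conjugated chain should pay well in energy. It reasoned, mistakenly, that the nitrogen-nitrogen single bond would not be a weak one to cleave, when such a bond is in fact weak as single bonds go. It thought that a ring of four reacting atoms would be a tight arrangement, so the forecaster expected a barrier of some height in spite of the payoff. On geometry, the forecaster pictured the new bond to C5 as only partly made while the nitrogen-nitrogen bond would be noticeably stretched. From that the forecaster concluded that the transition state should be central.

What does the saddle point look like? The calculation gives lengths of 1.51 Å for C3-C5 and 1.93 Å for N1-N6 and 1.61 Å for C5-N1 at the transition state. To go from lengths to bonding you need a convention: bond orders are Wiberg bond orders in the IAO basis and charges are IAO charges, at B3LYP-D3(BJ)/def2-SVP on the data set's geometries. With it, the calculation gives a C3-C5 bond order of 0.76 at the transition state, an N1-N6 bond order of 0.55 and a C5-N1 bond order of 0.74. The fourth bond of the reacting ring shows a C3-N6 bond order of 1.06. How far has each bond come? On the ring bond and the new bond: C3-C5 stands at 20% of its change in bond order, and C5-N1 stands at 64% of its change in bond order. On the nitrogen-nitrogen bond: N1-N6 stands at 46% of its change in bond order. Averaged, the three forming and breaking bonds have made 43% of their change in bond order on average. Where does the charge sit? The calculation puts a charge of 0.32 e on C5 and a charge of -0.41 e on N1.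

Now you need energies, and a word on how they are counted: energies are given in electronic energy at B3LYP-D3/TZVP in the gas phase, unless something else is named, and a barrier is counted from the reactant as the data set optimised it on its own. The energies are the RGD1 data set's own, at B3LYP-D3/TZVP; the set assigned the saddle point to this reaction with a trained classifier and reports no path followed from it at a DFT level; bond orders and charges are ours, at B3LYP-D3(BJ)/def2-SVP on the data set's geometries. The data set lists this step in the opposite direction: the side told here as the reactant is the one that it lists as the product, and the barrier told here is counted from the data set's own energies of the saddle point and of that side.

How high is the climb? The calculation gives a barrier of 68.7 kcal/mol in electronic energy at B3LYP-D3/TZVP in the gas phase (above the reactant as the data set optimised it on its own). And the balance between the two sides? The calculation gives a reaction energy in electronic energy at B3LYP-D3/TZVP in the gas phase (between the molecules of the two sides, each as the data set optimised it on its own) that comes to -68.1 kcal/mol. For the way back the calculation gives a reverse barrier in electronic energy at B3LYP-D3/TZVP in the gas phase (above the product as the data set optimised it on its own) that comes to 136.8 kcal/mol.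

That leaves the verdicts, item by item. On the look of the saddle point: the blind forecast that the transition state would be central holds: the transition state is central. On the breaking nitrogen-nitrogen bond: the blind forecast of 1.75 Å for N1-N6 at the transition state was 0.18 Å too short. On the forming bond: the forecast of 2.05 Å for C5-N1 was 0.44 Å too long. On the height of the climb: the blind forecast of 36.0 kcal/mol for the barrier in electronic energy at B3LYP-D3/TZVP in the gas phase (above the reactant as the data set optimised it on its own) was 32.7 kcal/mol too low.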